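`CC(=O)OC[C:6]1=[C:5](C)[CH2:9][S@@:2](=O)[O:1][CH2:8]1>>CC(=O)OC[C:6]([C:5](C)=[CH2:9])=[CH2:8].O=[S:2]=[O:1]`

`COC(=O)[C:6]1=[C:5](C)[CH2:9][S@@:2](=O)[O:1][CH2:8]1>>COC(=O)[C:6]([C:5](C)=[CH2:9])=[CH2:8].O=[S:2]=[O:1]`

One class holds both reactions shown: taken from left to right as drawn, either one is a retro-hetero-Diels-Alder loss of sulfur dioxide from a sultine to a diene.

One group is swapped between the two structures: C6 carries an acetoxymethyl group in the acetoxymethyl member and a methoxycarbonyl group in the methoxycarbonyl member. On the left of each reaction stands one molecule, a sultine whose ring of six atoms runs C6, C5, C9, S2, O1, C8, with a carbon-carbon double bond at C5-C6. On the right stand two molecules: an open-chain diene with methylene ends at C8 and C9, and sulfur dioxide, which holds S2 and O1. In both members, C9-S2 and C8-O1 are gone on the right. The right-hand side has double bonds at C9-C5, C6-C8 and O1-S2, where the left-hand side has single bonds; C5-C6, double on the left, is single on the right. The changed group stands on C6 on both sides, an atom whose bonds change, next to C5 and C8. In the acetoxymethyl member its methylene carbon is the atom bonded to C6; in the methoxycarbonyl member its carbonyl carbon is.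

Reactants and products keep the structures optimised at B3LYP-D3(BJ)/def2-SVP, at whichever level their energy is computed; what is compared throughout is the electronic reaction energy in the gas phase; two reaction energies within 1.0 kcal/mol of each other are too close to call; otherwise the more negative one is named as the lower; one definition serves both members: right-hand side less left-hand side, taken between the separate, relaxed molecules of the two sides.

At B3LYP-D3(BJ)/def2-SVP the acetoxymethyl member shows a reaction energy of 17.7 kcal/mol, the methoxycarbonyl member one of 16.9 kcal/mol: a difference of 0.8 kcal/mol, too close to call.

Taken at B3LYP-D3(BJ)/def2-TZVP, the reaction energy is 5.5 kcal/mol in the acetoxymethyl member's case and 6.8 kcal/mol in the methoxycarbonyl member's; the difference comes to 1.3 kcal/mol, and the lower value belongs to the acetoxymethyl member.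

On paper, the methoxycarbonyl member's reaction forwards and the acetoxymethyl member's backwards add up to an exchange, whose energy is the methoxycarbonyl member's reaction energy less the acetoxymethyl member's.

Between B3LYP-D3(BJ)/def2-SVP and B3LYP-D3(BJ)/def2-TZVP the shifts in reaction energy are -12.2 kcal/mol for the acetoxymethyl member, -10.1 kcal/mol for the methoxycarbonyl member; the difference was -0.8 kcal/mol and becomes +1.3 kcal/mol: a change of 2.1 kcal/mol.

The count for this class covers 306 pairs built from 266 reactions: one reaction energy shifts by 10.7 kcal/mol and a pair's difference by 0.3 kcal/mol (median sizes); in eight pairs out of ten the difference changes by 0.9 kcal/mol at most; a lower member is named at B3LYP-D3(BJ)/def2-SVP in 159 pairs; at B3LYP-D3(BJ)/def2-TZVP that member stays lower in 130, gives way in none, and the call is too close in 29; this pair is one of the pairs counted for the class.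

For a pair of the class that was not counted, the difference at B3LYP-D3(BJ)/def2-SVP serves as the estimate at B3LYP-D3(BJ)/def2-TZVP, to within 0.9 kcal/mol eight times out of ten; of the 159 ranked pairs the ranking survives in 130; single reaction energies are shifted at least twice as much, 10.7 kcal/mol against 0.3 kcal/mol in the median; the accuracy of either level is not what these counts test.

This pair: a change of 2.1 kcal/mol in the difference, outside the 0.9 kcal/mol that covers eight pairs in ten; the call is too close at B3LYP-D3(BJ)/def2-SVP; at B3LYP-D3(BJ)/def2-TZVP the lower reaction energy belongs to the acetoxymethyl member.

How often such an estimate holds was counted on some computed cases of the class; for further cases it may hold less often.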